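In `[H]/N=[C:4](\[N:9]=[C:2](/C)N)[N:7](C)C>>C[C:2](N)([N:9]=[C:4]=N)[N:7](C)C`, C4 bears the dimethylamino group through N7, a double bond to an imine nitrogen that holds one hydrogen, and a single bond to N9, while C2, the other neighbour of N9, bears a methyl group and an amino group and is double-bonded to N9. What changes in this step is this: a carbon-nitrogen bond forms, a carbon-nitrogen bond breaks, a carbon-nitrogen single bond becomes a double bond and a carbon-nitrogen double bond becomes a single bond; the class of this step holds steps that start from one molecule, taken from a public data set and computed anew, that share one pattern of such changes with it. The class takes in which changing bonds share an atom and leaves out all else in a structure; in size the members go up to 10 non-hydrogen atoms. The reactant is an open chain, and in it N7 and C2 stand three bonds apart, along the path N7, C4, N9, C2. The step shifts the dimethylamino group from C4 to C2: N7-C2 forms and N7-C4 breaks, and at the saddle point the reacting atoms N7, C2, N9 and C4 form a ring of four atoms. C2-N9 drops to a single bond, and C4-N9 rises to a double bond. The product is a carbodiimide: C2 now bears four single bonds, to the methyl group, the amino group, N7 and N9, and C4 bears two double bonds, to N9 and to the imine nitrogen. Gas phase, electronic energies, barriers from the minimum at the reactant end of the path; the geometries come from B3LYP-D3(BJ)/def2-SVP. This step's barrier is 47.0 kcal/mol at B3LYP-D3(BJ)/def2-SVP and 44.3 kcal/mol at ωB97M-V/def2-TZVP: it moves by -2.7 kcal/mol. Eight of ten of the 116 steps of its class computed alike show a move between -3.4 kcal/mol and +0.4 kcal/mol, with a median of -1.3 kcal/mol: this step lies inside that span. A median move of -1.3 kcal/mol is less than the scatter around it: the allowance counts for more than the median; what carries over to a next step computed alike is the barrier at B3LYP-D3(BJ)/def2-SVP plus the class's median, with an allowance of 2.1 kcal/mol, as an estimate of the barrier at ωB97M-V/def2-TZVP: in the class itself that held for eight of ten or more of the steps. On this step itself the barrier at B3LYP-D3(BJ)/def2-SVP lies 2.7 kcal/mol from the one at ωB97M-V/def2-TZVP; the median added brings it to 45.7 kcal/mol, 1.4 kcal/mol away: within the allowance. The 116 steps counted include this step.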